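Read off the structures as drawn in `CO[C:5]([N-:1][N+:9]#[C:8]C)=[O:4]>>CO[c:5]1[n:1][n:9][c:8](C)[o:4]1`, a methyl group sits on C8 and a methoxy group sits on C5. In the reactant `C[C:8]#[N+:9][N-:1][C:5](=[O:4])OC`, C8 is joined by a triple bond to N9, which carries a formal positive charge; N9 is joined by a single bond to N1, which carries a formal negative charge; and N1 is joined by a single bond to C5. C5 is a carbonyl carbon with O4 as its doubly bonded oxygen, so N1 bears a methoxycarbonyl group. The chain of reacting atoms thus runs from C8 through N9, N1 and C5 to O4, with the methyl group on the carbon at one end and the methoxy group on the carbon next to the oxygen at the other end. None of the atoms C8, N9, N1, C5 and O4 carries a hydrogen in either structure. The product `COc1nnc(C)o1` is a neutral five-membered ring holding two carbon atoms, two adjacent nitrogen atoms and one oxygen atom. The step drawn here, read from left to right, is a ring closure of an N-acyl nitrile imine to a 1,3,4-oxadiazole.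

One molecule goes in and one molecule comes out, and the two are isomers. One bond forms, C8-O4, and it joins the two ends of the chain, so the ring closes between the carbon that bears the methyl group and the carbonyl oxygen. No bond breaks as drawn: every link of the reactant is still there in the product, and three bonds change their order. C5-O4 drops to a single bond, and O4 becomes the ring oxygen, bonded to both C5 and C8. N1-C5 rises to a double bond in the ring written with alternating bonds. C8-N9 drops from the triple bond of the reactant to a double bond. The nitrogen-nitrogen link is drawn single on both sides, and N1 and N9 stand side by side as the two ring nitrogens. The methoxy group remains on C5 and the methyl group remains on C8, so both ring carbons carry the group they carried in the open chain. The two formal charges of the reactant are gone in the product.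

Energies are electronic, at B3LYP-D3(BJ)/def2-SVP in the gas phase, counted from the minimum at the reactant end of the path; how far a bond has come means the share made of its change in Wiberg bond order between the path's two ends. 9.7 kcal/mol is the barrier, -24.0 kcal/mol the reaction energy. The saddle point in numbers: C8-O4 2.23 Å (bond order 0.23). 19%: so far the forming bond has come at the saddle point; over 44 steps of the class, computed alike, the median is 16%, and the middle eight tenths run from 16% to 17%: this step lies over the upper end of that span. Halved at the median of their reaction energies, -31.9 kcal/mol, these steps show a median of 16% at the saddle points of the more downhill half and of 17% in the other half: within a point of each other: in this class the two halves do not part; this step is of the less downhill half. Three classes, computed alike and ordered by their median reaction energies, each with that median and, behind it, the median of how far the bonds have come at its saddle points: this step's own class, 44 steps: -31.9 kcal/mol, 16%; 90 steps of the kind a [3,3]-sigmatropic rearrangement of an allylic imidate to an amide (the Overman type): -19.1 kcal/mol, 45%; 48 steps of the kind a Nazarov cyclisation: -4.2 kcal/mol, 43%. Within one point of the median of this step's class: there lie eight of ten or more of its steps, and so much a next step of the class has to allow for. B3LYP-D3(BJ)/def2-SVP puts this step's reaction energy too high: on the same geometries ωB97M-V/def2-TZVP gives -32.6 kcal/mol. At ωB97M-V/def2-TZVP the median reaction energy for this step's class would be about -41 kcal/mol in place of -31.9 kcal/mol.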